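Let us put the step on the board and read it from left to right: `COC/[CH:6]=[CH:1]/[C:2](C)(C)[O:8][C:9]#[N:5]>>COC[C@@H:6]([CH:1]=[C:2](C)C)[N:5]=[C:9]=[O:8]`. N5-C6 has to form and O8-C2 has to break. O8 is bonded to C2, the carbon with two methyl groups. N5 is the nitrogen end of the cyano group, and C6 is the alkene carbon that carries the methoxymethyl group. The drawing asks for further changes around those two bonds: C1-C6 drops to a single bond, C2-C1 rises to a double bond, and C9-O8 rises to a double bond. N5-C9 goes from the triple bond on the left to the double bond on the right. The step drawn here, read from left to right, is a [3,3]-sigmatropic rearrangement of an allylic cyanate or thiocyanate to an isocyanate or isothiocyanate. At the saddle point the reacting atoms form a ring of six atoms: N5, C9, O8, C2, C1 and C6.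

We locate that saddle point and the minima on both sides by optimisation at B3LYP-D3(BJ)/def2-SVP in the gas phase. Every other level on our board is a single point on those structures. How high is the saddle point above the reactant at each level? What does each change of level do to that barrier? And what is the energy between reactant and product?

Before we write any energy, unless the sentence names something else, read every energy as electronic energy at B3LYP-D3(BJ)/def2-SVP in the gas phase and every barrier as measured from the reactant at its lowest located minimum.

We begin at the geometry's own level: at B3LYP-D3(BJ)/def2-SVP, in electronic energy, the D3(BJ) dispersion term lowers the barrier, counted from the reactant at its lowest located minimum, by 1.5 kcal/mol. The next line brings a new functional on the same basis set: in electronic energy in the gas phase, the change from B3LYP-D3(BJ)/def2-SVP to ωB97X-D/def2-SVP//B3LYP-D3(BJ)/def2-SVP raises the barrier, counted from the reactant at its lowest located minimum, by 6.4 kcal/mol. The line after it keeps that functional and takes another basis set: in electronic energy in the gas phase, the change from B3LYP-D3(BJ)/def2-SVP to ωB97X-D/def2-TZVP//B3LYP-D3(BJ)/def2-SVP raises the barrier, counted from the reactant at its lowest located minimum, by 4.8 kcal/mol. The list closes with another functional: in electronic energy in the gas phase, the change from B3LYP-D3(BJ)/def2-SVP to ωB97M-V/def2-TZVP//B3LYP-D3(BJ)/def2-SVP raises the barrier, counted from the reactant at its lowest located minimum, by 5.6 kcal/mol.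

Now the barriers themselves, in the same order of levels. We write down a 10.7 kcal/mol barrier at B3LYP-D3(BJ)/def2-SVP in the gas phase, in electronic energy, above the reactant at its lowest located minimum for the geometry's own level. The line beside it holds a 12.2 kcal/mol barrier at B3LYP/def2-SVP//B3LYP-D3(BJ)/def2-SVP in the gas phase, in electronic energy, above the reactant at its lowest located minimum. Then the calculation has a 17.1 kcal/mol barrier at ωB97X-D/def2-SVP//B3LYP-D3(BJ)/def2-SVP in the gas phase, in electronic energy, above the reactant at its lowest located minimum. Below that stands a 15.5 kcal/mol barrier at ωB97X-D/def2-TZVP//B3LYP-D3(BJ)/def2-SVP in the gas phase, in electronic energy, above the reactant at its lowest located minimum. The last line of this column carries a 16.3 kcal/mol barrier at ωB97M-V/def2-TZVP//B3LYP-D3(BJ)/def2-SVP in the gas phase, in electronic energy, above the reactant at its lowest located minimum.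

We turn to the two ends of the step, and the column starts again with a reaction energy of -27.9 kcal/mol at B3LYP-D3(BJ)/def2-SVP in the gas phase, in electronic energy, between the reactant and the product, each at its lowest located minimum. Next to it we note a reaction energy of -28.6 kcal/mol at B3LYP/def2-SVP//B3LYP-D3(BJ)/def2-SVP in the gas phase, in electronic energy, between the reactant and the product, each at its lowest located minimum. The following lines carry a reaction energy of -28.9 kcal/mol at ωB97X-D/def2-SVP//B3LYP-D3(BJ)/def2-SVP in the gas phase, in electronic energy, between the reactant and the product, each at its lowest located minimum and a reaction energy of -26.6 kcal/mol at ωB97X-D/def2-TZVP//B3LYP-D3(BJ)/def2-SVP in the gas phase, in electronic energy, between the reactant and the product, each at its lowest located minimum. The board ends with a reaction energy of -23.2 kcal/mol at ωB97M-V/def2-TZVP//B3LYP-D3(BJ)/def2-SVP in the gas phase, in electronic energy, between the reactant and the product, each at its lowest located minimum.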